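`[CH2:6]=[N+:7]=[N-:5].CN(C)[C:9]#[N:1]`

What can I read off this step, and what margin do I keep on another step of its kind?

Start at the reacting atoms. In the diazo compound, C6 bears two hydrogens besides N7, and in the nitrile, C9 bears a dimethylamino group besides N1. The nitrogens N5 and N1 are chain ends with no substituent. The reaction as drawn is `[CH2:6]=[N+:7]=[N-:5].CN(C)[C:9]#[N:1]>>CN(C)[C:9]1=[N:1][N:5]=[N:7][CH2:6]1`. As drawn, from left to right, this step is a 1,3-dipolar cycloaddition of a diazo compound to a nitrile.

On the left stand two open-chain molecules. The diazo compound is the chain C6, N7, N5, with a positive formal charge on N7 and a negative one on N5. The nitrile has a triple bond between C9 and N1. On the right stands one neutral molecule with a ring of five atoms: C9, N1, N5, N7 and C6. The new bonds are C6-C9, between the two carbons, and N5-N1, between the two nitrogens. No pair of atoms loses its connection. C6-N7 drops to a single bond, and C9-N1, triple on the left, is double on the right.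

By reaction energy is meant the difference between the separate, relaxed molecules of the two sides; the two levels differ in how the energy is computed, not in the structures: the geometries are those of B3LYP-D3(BJ)/def2-SVP; the comparison is of electronic energies in the gas phase. The reaction energy of this step is -19.5 kcal/mol at B3LYP/def2-SVP, -24.3 kcal/mol at B3LYP-D3(BJ)/def2-SVP, a shift of -4.8 kcal/mol. Among the 63 steps counted for this class, the median shift is -6.5 kcal/mol and eight of ten fall between -8.5 kcal/mol and -5.0 kcal/mol; this step is among those counted and lies over that span. As to a further step of the class, the reaction energy at B3LYP-D3(BJ)/def2-SVP is estimated as the one at B3LYP/def2-SVP less 6.5 kcal/mol, with a margin of 2.0 kcal/mol, as far as that span reaches from the median; that margin is on the change of level alone. For this step the rule yields -19.5 kcal/mol less 6.5 kcal/mol, that is -26.0 kcal/mol, where B3LYP-D3(BJ)/def2-SVP gives -24.3 kcal/mol; the difference, 1.7 kcal/mol, is inside the margin; a step beyond the span's end nearer the median can still lie inside the margin, which is the span's longer side.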